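`Clc1ccccc1/[CH:7]=[CH:3]\[CH2:2][SiH3:1]`

In the reactant, the silyl group is bonded to C2, a methylene carbon, and C2 is bonded to C3, which carries a double bond to C7. C7 in turn bears a benzene ring with a chlorine on the ring carbon next to the point of attachment. The reaction as drawn is `Clc1ccccc1/[CH:7]=[CH:3]\[CH2:2][SiH3:1]>>Clc1ccccc1[C@H:7]([SiH3:1])[CH:3]=[CH2:2]`. Read across the arrow, silicon leaves C2 and arrives at C7: Si1-C7 forms and Si1-C2 breaks, while C2-C3 rises to a double bond and C3-C7 drops to a single bond. The carbon that bears the ring ends up holding the silyl group as well, and C2 ends as a methylene end of the new double bond.

The step drawn here, read from left to right, is a 1,3-silyl shift of an allylsilane.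

Several questions are open at this point. How high is the saddle point between the two ends? How much does that figure depend on the kind of energy in which it is quoted? From which point does the count start? And where does the step lead?

A convention comes ahead of any energy: unless the sentence names something else, read every energy as electronic energy at ωB97M-V/def2-TZVP on geometries from B3LYP-D3(BJ)/def2-SVP in the gas phase and every barrier as measured from the reactant at its lowest located minimum. On that footing, the step faces a barrier that comes to 48.0 kcal/mol in electronic energy above the reactant at its lowest located minimum at ωB97M-V/def2-TZVP//B3LYP-D3(BJ)/def2-SVP in the gas phase.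

This bare electronic energy is the bottom rung of a ladder of kinds. Zero-point energy is the vibrational energy that a molecule retains in its lowest quantum state, even at absolute zero. With that term included, the step has a barrier that comes to 46.9 kcal/mol in electronic energy with zero-point energy above the reactant at its lowest located minimum at ωB97M-V/def2-TZVP//B3LYP-D3(BJ)/def2-SVP in the gas phase. Enthalpy is the next rung, where the calculation arrives at a barrier that comes to 46.5 kcal/mol in enthalpy above the reactant at its lowest located minimum at ωB97M-V/def2-TZVP//B3LYP-D3(BJ)/def2-SVP in the gas phase. Free energy comes after it, and there the step has a barrier that comes to 47.7 kcal/mol in free energy (harmonic, 1 atm) above the reactant at its lowest located minimum at ωB97M-V/def2-TZVP//B3LYP-D3(BJ)/def2-SVP in the gas phase. The treatment of the low modes is the next choice, and it yields a barrier that comes to 47.5 kcal/mol in free energy (low modes after Grimme, 1 atm) above the reactant at its lowest located minimum at ωB97M-V/def2-TZVP//B3LYP-D3(BJ)/def2-SVP in the gas phase. Then comes the standard state, where the harmonic route yields a barrier that comes to 47.7 kcal/mol in free energy (harmonic, 1 M) above the reactant at its lowest located minimum at ωB97M-V/def2-TZVP//B3LYP-D3(BJ)/def2-SVP in the gas phase. Its partner among the low-mode treatments is a barrier that comes to 47.5 kcal/mol in free energy (low modes after Grimme, 1 M) above the reactant at its lowest located minimum at ωB97M-V/def2-TZVP//B3LYP-D3(BJ)/def2-SVP in the gas phase. At B3LYP-D3(BJ)/def2-SVP in the gas phase, free energy (harmonic, 1 M) in place of electronic energy moves the barrier, counted from the reactant at its lowest located minimum, by 0.3 kcal/mol: the two values count as about the same.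

The step starts from one molecule. From which other point can the count start? The calculation also has a barrier that comes to 47.7 kcal/mol in electronic energy above the minimum at the reactant end of the path at ωB97M-V/def2-TZVP//B3LYP-D3(BJ)/def2-SVP in the gas phase.

What remains is the far end of the path. The step shows a reaction energy of 3.5 kcal/mol in electronic energy between the minima at the two ends of the path at B3LYP-D3(BJ)/def2-SVP in the gas phase. The step also shows a reaction energy of 3.1 kcal/mol in electronic energy between the minima at the two ends of the path at ωB97M-V/def2-TZVP//B3LYP-D3(BJ)/def2-SVP in the gas phase.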